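`n1[c:5]([c:7](-[c:1]2[n:2]3[cH:3]cccc3n[cH:6]2)[cH:8]nc1N)N[C@H]1[C@@H]([C@H](O)[C@H](C1)CO)O`
`c12[cH:14][c:15]([c:17](cc1oc(-c1ccc(cc1)F)c2C(NC)=O)[N:18](S(=O)(=O)C)C)-[c:12]1[c:11](cc2nnn(Cc3ccc(F)cc3)c(=O)c2[cH:9]1)[Cl:10]`

Look first at the bond that does the moving: C1-C7 in molecule A, `n1[c:5]([c:7](-[c:1]2[n:2]3[cH:3]cccc3n[cH:6]2)[cH:8]nc1N)N[C@H]1[C@@H]([C@H](O)[C@H](C1)CO)O`, and C15-C12 in molecule B, `c12[cH:14][c:15]([c:17](cc1oc(-c1ccc(cc1)F)c2C(NC)=O)[N:18](S(=O)(=O)C)C)-[c:12]1[c:11](cc2nnn(Cc3ccc(F)cc3)c(=O)c2[cH:9]1)[Cl:10]`. Each of these bonds joins a carbon of one aromatic ring to a carbon of another, and neither bond lies inside a ring. The step, each time, is the passage of two joined aromatic rings through a common plane.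

Read the drawings side by side and you find a shared pattern. On one side of the bond, each molecule has a six-membered aromatic ring, and the ring neighbours of the axis carbon are both carbons: C5 and C8 around C7, C17 and C14 around C15. The ring holding C7 stands alone and has two nitrogens, while C15 sits in a benzene ring fused to a five-membered ring with an oxygen. The difference lies across the bond. Molecule A has a five-membered ring with two nitrogens there, fused to a six-membered ring. Molecule B has a six-membered carbon ring, fused to a second six-membered ring that holds three nitrogens. OrbMol v2 (a neural network potential) supplied structures and energies.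

Take molecule A first, and walk round its bond atom by atom. Which atoms flank it? Around C1-C7 of molecule A, C5 bears a nitrogen substituent, C8 bears a hydrogen, N2 belongs to a fused ring and C6 bears a hydrogen. Now turn one ring until both lie in one plane: which atoms meet? In the flat form of molecule A N2 lines up with C8, and C6 with C5. How far must the bond turn? The twist about C1-C7 of molecule A is about 80° in the first minimum, 2° in the transition structure and about 70° in the second minimum. Find H3 on the carbon bonded to N2, and H8 on C8, then look at that passing pair. Where N2 of molecule A passes C8, the nearest approach is H3···H8 at 1.71 Å. The potential imitates ωB97M-V/def2-TZVPD.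

Now do the same walk on the second drawing. Who are the neighbours this time? Next to the axis of molecule B, C14 bears a hydrogen, C17 bears a nitrogen substituent, C9 bears a hydrogen and C11 bears a chlorine. And the pairs? In the flat form of molecule B C17 lines up with C9, and C14 with C11. Notice that the nitrogen on C17 is N18, which also carries a methyl group and a methylsulfonyl group, and that H9 sits on C9. Where C17 of molecule B passes C9, the nearest approach is N18···H9 at 2.03 Å. At the saddle point, where C14 of molecule B meets C11, H14···Cl10 is down to 2.20 Å. What does the motion look like in angles? The angle between the two ring planes of molecule B moves from about 70° through 3° at the saddle to about 60°. The dihedral angle C17-C15-C12-C11 of molecule B measures 175° at the saddle. The angle C17-C15-C12 of molecule B moves from 121° through 125° in the transition structure to 121°. C15-C12 of molecule B reads 1.51 Å in the transition state, against 1.49 Å in the first minimum and 1.49 Å in the second minimum.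

What does all this cost? Barriers start from the first minimum, as gas-phase electronic energy. The computation finds a 12.2 kcal/mol barrier for molecule A and a 17.8 kcal/mol barrier for molecule B. One starting conformer of each molecule was followed. End minus start of molecule A is 0.1 kcal/mol, too little to call one the lower. One way over the top was located per molecule, and more may exist. End minus start of molecule B is 0.9 kcal/mol, too little to call one the lower. Which barrier is higher? Molecule B has the higher barrier, 5.6 kcal/mol above that of molecule A. Now look away from the axis. Molecule A carries a five-membered carbon ring with hydroxyl groups, linked through a nitrogen at C5, and molecule B carries two fluorine-bearing benzene rings and an amide on its benzofuran. These molecules differ in more than the groups beside the axis.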